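Student: How far can someone get on this reaction with only the structures to look at?

Tutor: Let us start with what the forecaster could see and what it could not. It had the drawn structures, the bonds that change, the level, the medium and the question it was asked. It had no number from the calculation, so every length and every energy that it named came from reasoning alone.

The drawing on its desk is `CC(=O)c1cc[n:4]cc1.[CH3:3][Br:6]>>CC(=O)c1cc[n+:4]([CH3:3])cc1.[Br-:6]`.

The step drawn here, read from left to right, is a Menshutkin-type alkylation of an azine at nitrogen by an alkyl halide.

Partner A is `CC(=O)c1cc[n:4]cc1`, which bears N4, and partner B is `[CH3:3][Br:6]`, which bears C3 and Br6.

Read the drawing slowly before anything else. N4 is the nitrogen of a six-membered ring. An acetyl group stands on the ring carbon opposite N4. C3 is a methyl carbon, and its fourth bond goes to Br6. Across the arrow N4 is bonded to C3 and carries a formal positive charge, while Br6 stands alone as a bromide ion with a formal negative charge. Two bonds are involved: N4-C3 forms and C3-Br6 breaks. Nothing in the acetyl group or the ring appears among the bonds that change. Keep those two bonds in mind, since everything below is about them.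

Let us hear the forecaster's reasoning whole, and only then open the calculation. The forecaster reasoned that the acetyl group would pull density from the ring and from the lone pair on N4. It concluded that this nitrogen would be a weaker nucleophile than that of the parent ring, and that the barrier should sit somewhat above the parent's. The forecaster judged the group too remote from N4 for that change to be large. From a methyl halide and a nitrogen nucleophile in a polar medium the forecaster inferred a definite figure for the barrier above the complex of the two partners. At the transition state C3-Br6 should be stretched past its normal length. The forming N4-C3 should still stand longer than its final value. The forecaster weighed the two bonds and concluded that the transition state would be central.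

Now we can take the calculation one question at a time. What kind of path is it? The path runs in one stage, and the saddle point on it carries a single imaginary frequency of 463i cm-1. Look at what moves in that mode. N4-C3 makes up 53% of the stretching of the two forming and breaking bonds in the imaginary mode, and C3-Br6 makes up 47% of the stretching of the two forming and breaking bonds in the imaginary mode. How do the three reacting atoms sit? The optimised structure has an angle N4-C3-Br6 of 180° at the transition state.

Then the lengths, one bond at a time, beginning with the bond that breaks. It starts from a C3-Br6 distance of 1.97 Å at the reactant end of the path, and the structure we care about has a C3-Br6 distance of 2.39 Å at the transition state. The forecast of 2.45 Å for C3-Br6 is 0.06 Å longer than the calculated value and counts as a hit.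

Now the bond that forms. Its end point is an N4-C3 distance of 1.48 Å at the product end of the path, and the geometry we want has an N4-C3 distance of 2.15 Å at the transition state. The forecast of 2.05 Å for N4-C3 is 0.10 Å shorter than the calculated value and counts as a hit.

With the geometry in hand we can ask how high the climb is. For the energies, what follows is enthalpy at ωB97M-V/def2-TZVP on geometries from B3LYP-D3(BJ)/ma-def2-SVP (with p functions on hydrogen) in a conductor-like polarizable continuum model of acetonitrile wherever nothing else is named, with each barrier counted from the complex of the two partners; the geometries were optimised in that medium too. The calculation gives a barrier in enthalpy above the complex of the two partners at ωB97M-V/def2-TZVP//B3LYP-D3(BJ)/ma-def2-SVP (with p functions on hydrogen) in a conductor-like polarizable continuum model of acetonitrile that comes to 16.5 kcal/mol. The blind forecast of 23.0 kcal/mol for the barrier in enthalpy above the complex of the two partners at ωB97M-V/def2-TZVP//B3LYP-D3(BJ)/ma-def2-SVP (with p functions on hydrogen) in a conductor-like polarizable continuum model of acetonitrile lies 6.5 kcal/mol over the calculated value.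

Beyond the top, the path ends with a -15.5 kcal/mol reaction energy in enthalpy between the minima at the two ends of the path at ωB97M-V/def2-TZVP//B3LYP-D3(BJ)/ma-def2-SVP (with p functions on hydrogen) in a conductor-like polarizable continuum model of acetonitrile.

Next, a glance at the two partners on their own. The orbitals of interest are the HOMO of partner A at -7.5 eV at B3LYP-D3(BJ)/ma-def2-SVP (with p functions on hydrogen) and the LUMO of partner B at -0.6 eV at B3LYP-D3(BJ)/ma-def2-SVP (with p functions on hydrogen). The gap from the HOMO of partner A to the LUMO of partner B at B3LYP-D3(BJ)/ma-def2-SVP (with p functions on hydrogen), 6.9 eV, is larger than the gap from the HOMO of partner B to the LUMO of partner A at B3LYP-D3(BJ)/ma-def2-SVP (with p functions on hydrogen), 5.4 eV.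

That leaves the look of the transition state. For the yardstick, charges are IAO charges and bond orders are Wiberg bond orders in the IAO basis, at B3LYP-D3(BJ)/ma-def2-SVP (with p functions on hydrogen). The structure at the top carries an N4-C3 bond order of 0.32 at the transition state beside a C3-Br6 bond order of 0.56. How far has each bond come? N4-C3 stands at 34% of its change in bond order, and C3-Br6 stands at 44% of its change in bond order. On average the two forming and breaking bonds stand at 39% of their change in bond order. The blind forecast that the transition state would be central does not hold: the transition state is early.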